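`O=C(c1ccccc1)[CH2:5][CH2:7][O:3][CH:1]=[O:6]`

Six atoms carry every change of bonding in this step: H5, C5, C7, O3, C1 and O6, which at the saddle point form a ring of six atoms, with the benzoyl carbonyl group s-cis to the forming C5-C7 double bond. The reactant is the formate ester `O=C(c1ccccc1)[CH2:5][CH2:7][O:3][CH:1]=[O:6]`. In it O3 joins the formyl carbon C1 to the methylene carbon C7, and C7 is bonded to C5, the carbon next to the benzoyl group, which bears H5. The carbonyl oxygen O6 stands at the other side of C1. As drawn, H5-O6 forms, while H5-C5 breaks and C7-O3 breaks. C5-C7 rises to a double bond, O3-C1 rises to a double bond, and C1-O6 drops to a single bond. The products are formic acid, `O=CO`, and the enone `C=CC(=O)c1ccccc1`.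

The saddle point and the minima on both sides were optimised at B3LYP-D3(BJ)/def2-SVP in the gas phase; each other level enters as a single point on those geometries. Two questions are open. By how much does the barrier of this one step differ when another level is applied? And what does the dispersion term contribute at the level of the geometries?

Throughout, energies are given in electronic energy at B3LYP-D3(BJ)/def2-SVP in the gas phase, unless something else is named, and a barrier is counted from the reactant at its lowest located minimum. On the second question, at B3LYP-D3(BJ)/def2-SVP, in electronic energy, the D3(BJ) dispersion term moves the barrier, counted from the reactant at its lowest located minimum, by 0.8 kcal/mol, which counts as about the same.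

The remaining levels are taken by name, one after another. For the next one, going from B3LYP-D3(BJ)/def2-SVP to M06-2X/def2-TZVP//B3LYP-D3(BJ)/def2-SVP, in electronic energy in the gas phase, raises the barrier, counted from the reactant at its lowest located minimum, by 5.4 kcal/mol. In the same way, going from B3LYP-D3(BJ)/def2-SVP to ωB97M-V/def2-TZVP//B3LYP-D3(BJ)/def2-SVP, in electronic energy in the gas phase, raises the barrier, counted from the reactant at its lowest located minimum, by 3.9 kcal/mol. With the basis set of the geometries kept, going from B3LYP-D3(BJ)/def2-SVP to ωB97X-D/def2-SVP//B3LYP-D3(BJ)/def2-SVP, in electronic energy in the gas phase, raises the barrier, counted from the reactant at its lowest located minimum, by 3.9 kcal/mol. Finally, going from B3LYP-D3(BJ)/def2-SVP to ωB97X-D/def2-TZVP//B3LYP-D3(BJ)/def2-SVP, in electronic energy in the gas phase, raises the barrier, counted from the reactant at its lowest located minimum, by 4.4 kcal/mol.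

What these shifts show concerns this saddle point and these levels alone. As for the barriers themselves, with the saddle point and the minima on both sides kept as optimised at B3LYP-D3(BJ)/def2-SVP, the barrier in electronic energy above the reactant at its lowest located minimum in the gas phase comes to 40.5 kcal/mol at B3LYP-D3(BJ)/def2-SVP, 41.3 kcal/mol at B3LYP/def2-SVP, 45.9 kcal/mol at M06-2X/def2-TZVP, 44.4 kcal/mol at ωB97M-V/def2-TZVP, 44.4 kcal/mol at ωB97X-D/def2-SVP and 44.9 kcal/mol at ωB97X-D/def2-TZVP.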